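The 4-bromophenyl member: `[BH3-:1][NH3+:8].C[C@H](c1ccc(Br)cc1)[CH:9]=[O:5]>>[BH2:1][NH2:8].C[C@H](c1ccc(Br)cc1)[CH2:9][OH:5]`. The cyclobutyl member: `[BH3-:1][NH3+:8].C[C@@H](C1CCC1)[CH:9]=[O:5]>>[BH2:1][NH2:8].C[C@@H](C1CCC1)[CH2:9][OH:5]`. The pair shown is made of two reactions of a single class: from left to right as drawn, a transfer of two hydrogens from an amine borane to a carbonyl group each time.

Same in both members: the amine borane on the left, with a formal minus on B1 and a formal plus on N8, H1 attached to B1 and H8 attached to N8. Its partner on the left-hand side is an aldehyde, with C9 double-bonded to O5. On the right-hand side stand two neutral molecules: one holds B1 and N8 with two hydrogens on each, the other is a primary alcohol, with C9 now a methylene carbon and O5 carrying a hydrogen. Bond changes, written once for both members: H8-O5 and H1-C9 are the two new bonds on the right; H8-N8 and B1-H1 break; C9-O5 drops to a single bond. The one changed group is the 4-bromophenyl ring in the 4-bromophenyl member and the cyclobutyl ring in the cyclobutyl member. On each side of each reaction it stands on the carbon next to C9, so it is attached to no atom whose bonds change, and it belongs to the molecule holding C9 and O5, apart from the one holding B1 and N8.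

The structures of reactants and products were optimised once, at B3LYP-D3(BJ)/def2-SVP, and their harmonic frequencies come from that level too; lower means further towards the negative; at 1.0 kcal/mol or less apart, two reaction energies are too close to call; the four reaction energies are computed at B3LYP-D3(BJ)/def2-SVP for the gas phase; both reaction energies are defined alike: the difference between the separate, relaxed molecules of the two sides, with the left-hand side subtracted; free energy is meant at 298.15 K, with each molecule as an ideal gas at 1 atm. In electronic energy the 4-bromophenyl member shows a reaction energy of -22.6 kcal/mol, the cyclobutyl member one of -21.4 kcal/mol: the 4-bromophenyl member is lower in reaction energy by 1.2 kcal/mol. The 4-bromophenyl member's reaction energy in free energy amounts to -20.2 kcal/mol, the cyclobutyl member's to -19.4 kcal/mol; neither is named as the lower, since 0.8 kcal/mol is too close to call. Subtracting the 4-bromophenyl member's reaction energy from the cyclobutyl member's gives the energy of a formal exchange: the cyclobutyl member's reaction forwards, the 4-bromophenyl member's backwards. From electronic energy to free energy, +2.4 kcal/mol is the shift of the 4-bromophenyl member's reaction energy and +2.0 kcal/mol that of the cyclobutyl member's; with its sign, the difference is +1.2 kcal/mol before and +0.8 kcal/mol after the change, 0.4 kcal/mol apart. For 271 pairs from 249 reactions of the class, this change of the kind of energy shifts a reaction energy by 2.0 kcal/mol and the difference within a pair by 0.4 kcal/mol, median sizes; in eight pairs out of ten the difference changes by at most 0.8 kcal/mol; 198 pairs can be ranked in electronic energy, and in free energy the ranking is unchanged in 184, reversed in none and lost, as too close, in 14; this pair was itself counted. For one more pair from the class, the difference in electronic energy is kept as the estimate in free energy, with 0.8 kcal/mol either way covering eight cases out of ten; the ranking is kept in 184 of 198 ranked pairs; for a single reaction energy the median shift is 2.0 kcal/mol, two times the difference's 0.4 kcal/mol or more; the 0.8 kcal/mol reflects how the differences scatter, not how accurate the harmonic treatment is. This pair: a change of 0.4 kcal/mol in the difference, within the 0.8 kcal/mol that covers eight pairs in ten; the ranking that can be given in electronic energy, with the 4-bromophenyl member lower, is too close to call in free energy.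

How often such an estimate holds was counted on some computed cases of the class; for further cases it may hold less often.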